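`CC(=O)N(C)[C@H]1C[C@@:2]2(C)[N:3]=[N:9][C@@H:8]1[N:6]=[N:7]2>>CC(=O)N(C)[C@H]1C[C:2](C)=[N:3][N:9]=[CH:8]1.[N:6]#[N:7]`

`C[C@@:2]12CC[C@@H:8]([N:9]=[N:3]1)[N:6]=[N:7]2>>C[C:2]1=[N:3][N:9]=[CH:8]CC1.[N:6]#[N:7]`

The two reactions drawn here belong to one class: read from left to right, each is a retro-Diels-Alder loss of dinitrogen from the bridged adduct of an azine and an alkene or allene.

The single change between the two structures is one substituent: the acetyl(methyl)amino member bears an acetyl(methyl)amino group, attached through its nitrogen, on a ring carbon where the hydrogen member has hydrogen. Each reactant is a bicycle whose bridgehead carbons, C2 and C8, are linked by three two-atom bridges: the nitrogen pair N3 and N9, the nitrogen pair N6 and N7, and a two-carbon bridge. Each nitrogen pair is joined by a double bond. C2 carries a methyl group and C8 a hydrogen. The substituted carbon belongs to the two-carbon bridge and is bonded to C8, which places the group next to a reacting atom. The other bridge carbon is a methylene bonded to C2. In both members, two bonds break, C2-N7 and N6-C8, and none forms. N7-N6 rises to a triple bond, C2-N3 and C8-N9 each rise to a double bond, and N9-N3 drops to a single bond. The pair N6 and N7 leaves as dinitrogen. The other product of each member is a six-membered ring holding two carbon-nitrogen double bonds, linked through a nitrogen-nitrogen single bond, and the substituent remains on its carbon.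

At 1.0 kcal/mol or less a gap counts as too close to call; either member's barrier starts from the reactant at its lowest located minimum; the barriers are given at B3LYP-D3(BJ)/def2-SVP, in the gas phase, all of them; one set of geometries, from B3LYP-D3(BJ)/def2-SVP, serves both kinds of energy, and the harmonic frequencies come from there too; 298.15 K and 1 atm, ideal gas, are the conditions of the free energies.

The acetyl(methyl)amino member comes to a barrier of 9.3 kcal/mol in electronic energy, the hydrogen member to one of 9.8 kcal/mol; with 0.5 kcal/mol between the two, the barriers are too close to call.

In free energy the barrier is 6.5 kcal/mol for the acetyl(methyl)amino member and 7.6 kcal/mol for the hydrogen member: the two lie 1.1 kcal/mol apart, and the acetyl(methyl)amino member has the lower barrier.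

The change from electronic energy to free energy moves the acetyl(methyl)amino member's barrier by -2.8 kcal/mol and the hydrogen member's by -2.2 kcal/mol; the hydrogen member's barrier less the acetyl(methyl)amino member's makes a gap of +0.5 kcal/mol before the change and of +1.1 kcal/mol after, a move of 0.6 kcal/mol.

With 416 pairs of 385 reactions of this class counted, the sizes of the moves have these medians: 2.2 kcal/mol for a barrier, 0.1 kcal/mol for a gap; for eight of ten gaps the move is 0.3 kcal/mol or less; the order that is called in electronic energy, in 71 pairs, stands in free energy in 44, is turned round in none and is too close to call in 27; this pair is one of those counted.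

As for a further pair of this class, the gap in electronic energy carries over to free energy as it is, within 0.3 kcal/mol in eight cases of ten; a single barrier is another matter: its median move, 2.2 kcal/mol, is at least twice the gap's, 0.1 kcal/mol; these numbers leave aside how near the harmonic treatment comes to the truth.

Worked on this pair: a move of 0.6 kcal/mol, beyond the allowance of 0.3 kcal/mol; the order of the two is too close to call in electronic energy and called in free energy, with the acetyl(methyl)amino member the lower.

How often such an estimate holds was counted on some computed cases of the class; for further cases it may hold less often.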